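The labelled reaction `C1CC[CH:6]=[N+:7]([O-:9])C1.COC(=O)[C:3]#[N:1]>>COC(=O)[C:3]1=[N:1][C@@H:6]2CCCC[N:7]2[O:9]1` names the bonds at stake: C6-N1 and O9-C3 have to be made, and every atom of both molecules stays in the product. The step drawn here, read from left to right, is a 1,3-dipolar cycloaddition of a nitrone to a nitrile.

The nitrone is a six-membered ring of five carbon atoms and N7. Four of these carbons are methylene groups. The fifth is C6, which bears one hydrogen and is joined to N7 by a double bond. N7 carries a formal positive charge and, outside the ring, bears O9, which carries a formal negative charge. The atoms of this molecule that gain new bonds are C6 and O9, with N7 standing between them. The nitrile is a methyl ester whose carbonyl carbon is bonded to C3, and C3 is joined to the terminal nitrogen N1 by a triple bond. The atoms of this molecule that gain new bonds are the two ends of that triple bond.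

The pairing is fixed by the labels: C6 of the nitrone bonds to N1 of the nitrile, and O9 bonds to C3. In the same step C6-N7 drops to a single bond, and the triple bond N1-C3 becomes a double bond. The product is bicyclic: a new ring runs through C3, N1, C6, N7 and O9 and shares the C6-N7 bond with the six-membered ring of the nitrone. In it C3 bears the ester group, C6 is a stereocentre drawn with a defined configuration, and N7 and O9 carry no formal charge.

In this class two molecules meet at the saddle point; level, geometries and harmonic frequencies: B3LYP-D3(BJ)/def2-SVP, gas phase; both barriers count from the separated molecules. Vibrations keep half a quantum each even at absolute zero: the zero-point energy; its change on the way to the saddle point goes into the barrier. This reaction's barrier: 4.4 kcal/mol in electronic energy, 5.8 kcal/mol with zero-point energy; the correction is +1.4 kcal/mol. 49 reactions counted for the class: a median correction of +1.5 kcal/mol, four in five between +1.1 kcal/mol and +1.7 kcal/mol. Among these reactions a correction of +1.5 kcal/mol brought the electronic barrier to the one with zero-point energy, within a margin of 0.4 kcal/mol, in at least four cases in five. Here: 4.4 kcal/mol plus 1.5 kcal/mol makes 5.9 kcal/mol, against 5.8 kcal/mol computed: 0.1 kcal/mol apart, inside the margin.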